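The first reaction: `C[C@H](C[CH2:13][CH3:1])[C:2]#[N:6]>>C[C@H](C[CH:13]=[CH2:1])/[CH:2]=[N:6]/[H]`.

The second reaction: `O=[CH:14][CH2:8]N[N:12]=[O:10]>>O=[CH:14][O:10][N:12]1N[CH2:8]1`.

I take the labels of the first drawing one by one. C2 is the carbon of the cyano group. N6 is the nitrogen of that group, and it ends the group. C13 is the middle carbon of a propyl chain, a methylene carbon, and H13 is a hydrogen on it. C1 is the methyl carbon at the end of that chain, and H1 is a hydrogen on it. The cyano group and the propyl chain both hang on a stereocentre, which also bears a methyl group. That stereocentre has no label. The molecule is a branched nitrile, and I am done with its atoms.

Now the labels of the second drawing. C14 is the aldehyde carbon. C8 is the methylene carbon bonded to it. C8 is also bonded to an amine nitrogen with no label, and that nitrogen is bonded to N12. N12 is the nitrogen of the nitroso group, and O10 is the oxygen of that group. The aldehyde oxygen has no label. The chain therefore runs from aldehyde through methylene and amine to nitroso.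

Back to the first reaction, and to what must change. I compare the two ends of the arrow. H13 leaves C13 and ends on C2. H1 leaves C1 and ends on N6. C2-H13 forms. N6-H1 forms. C13-H13 breaks. C1-H1 breaks. C1-C13 rises to a double bond. C2-N6 is drawn triple at the start and double at the end. The propyl chain has become an allyl group with a terminal alkene. The cyano group has become an imine, with a hydrogen on its carbon and a hydrogen on its nitrogen. The stereocentre and its methyl group are untouched. The carbon chain stays in one piece. The reacting atoms C2, N6, H1, C1, C13 and H13 form a ring of six atoms at the transition state.

Now the second reaction, with the same questions. C8-N12 forms. C14-O10 forms. C8-C14 breaks. N12-O10 drops to a single bond. I count two bonds forming and one breaking. The formyl group leaves C8 and ends on O10. O10 then links N12 to C14. The product holds a three-membered ring made of C8, N12 and the unlabelled nitrogen. The aldehyde and the nitroso group are both gone, and a formyl group on oxygen and that small ring stand in their place. The reacting atoms C8, N12, O10 and C14 form a ring of four atoms at the transition state.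

I compare the drawings. Each starts as an open chain. Each has a multiple bond to nitrogen that gives up one of its bonds. The first product is still an open chain, and the second product has a ring. The first reaction makes a carbon-carbon double bond, and the second cuts a carbon-carbon single bond. The first molecule has carbon and nitrogen as its heavy atoms, and the second has oxygen as well. In the first reaction the hydrogens sit along the carbon chain, on the methyl groups, the methylene carbons and the stereocentre. The hydrogens of the second reaction sit on C14, on C8 and on the amine nitrogen, and they end on those same atoms. I hold the two drawings side by side, and in the first reaction a hydrogen is among the atoms whose bonds form or break, in the second reaction none is; both start from one molecule and end as one; the two are paired because their electronic barriers lie within 5.0 kcal/mol, their heavy atoms within three, they share no molecule and are not of one class.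

The level is ωB97M-V/def2-TZVP on geometries from B3LYP-D3(BJ)/def2-SVP in the gas phase throughout; each barrier is counted from the minimum at the reactant end of the path. Zero-point and thermal terms come from a frequency calculation at B3LYP-D3(BJ)/def2-SVP, at 298.15 K.

The barrier of the first reaction, kind by kind, in kcal/mol: 95.0 (electronic energy), 90.4 (with zero-point energy), 89.4 (enthalpy), 92.1 (free energy, harmonic, 1 atm), 91.7 (free energy, low modes after Grimme, 1 M).

The second reaction's barrier in kcal/mol: electronic energy 93.8; with zero-point energy 91.6; enthalpy 91.2; free energy (harmonic, 1 atm) 92.8; free energy (low modes after Grimme, 1 M) 92.5.

Moving the standard state from 1 atm to 1 M leaves both free-energy barriers as they are: in each reaction one species goes in and one saddle point comes out. Apart from the standard state, the last step moves the first reaction's barrier by -0.4 and the second's by -0.3 kcal/mol: the low modes' treatment after Grimme.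

The first reaction's barrier is the higher by 1.2 kcal/mol in electronic energy; in free energy (low modes after Grimme, 1 M) no more than 1.0 kcal/mol lies between the two. Zero-point energy gives -2.4, the step to enthalpy -0.6, the step to free energy +1.1 and the last step -0.1 kcal/mol to the first reaction's barrier less the second's: in sum -2.0 kcal/mol, from +1.2 kcal/mol in electronic energy to -0.8 kcal/mol in free energy (low modes after Grimme, 1 M); a plus raises the first reaction's barrier against the second's. No other step moves the gap as far as zero-point energy does; that step leads in 74 of every 100 pairs of this kind (a hydrogen at the changing bonds in one reaction alone; both from one molecule to one) chosen as this one is, computed alike, in which one step leads at all; zero-point energy and the step to free energy pull against each other. Zero-point energy shifts the first reaction's barrier by -4.6 and the second reaction's by -2.2 kcal/mol; the lower of the two steps is the first reaction's.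

C13-H13 sits on the middle carbon of the propyl chain, the carbon bonded to the terminal methyl group.

Counted off the drawings, the first reaction has eleven bonds to hydrogen at its start and the second four. Above 2,500 cm-1 the first reaction has eleven modes in the reactant and nine at the saddle point, the second four and four; in both the first count equals the number of bonds to hydrogen atoms; in the first reaction two bonds to hydrogen break, C13-H13 and C1-H1, and two such modes are missing at the saddle point; in the second reaction none breaks and none is missing. The modes above 2,500 cm-1 move the first reaction's barrier by -8.5 and the second's by +0.6 kcal/mol: the first reaction's part is the lower; all other modes together move the first's by +3.9 and the second's by -2.8 kcal/mol. As in 79 of 100 pairs of this kind, the reaction with a hydrogen among the atoms whose bonds form or break has the lower zero-point step; this share is counted over all pairs of the kind, and asks only which zero-point step is the lower. The modes above 2,500 cm-1 are the stretches of the bonds to hydrogen; in the first reaction the two bonds to hydrogen that break have no such stretch at the saddle point, and these stretches' zero-point energy comes off the barrier; all other modes together close again 6.7 kcal/mol of the gap of 9.1 kcal/mol that the modes above 2,500 cm-1 put between the two zero-point steps.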